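`c1ccc([C:8](c2ccccn2)=[CH:7][CH2:3][N:2]=[N+:4]=[N-:9])nc1`

In the reactant, two pyridine rings sit on C8, each joined through the ring carbon next to its nitrogen, and the azide group sits on C3, with C7 between these two carbons. The reaction as drawn is `c1ccc([C:8](c2ccccn2)=[CH:7][CH2:3][N:2]=[N+:4]=[N-:9])nc1>>c1ccc([C:8](c2ccccn2)([N:9]=[N+:4]=[N-:2])[CH:7]=[CH2:3])nc1`. As drawn, from left to right, this step is a [3,3]-sigmatropic shift of an allylic azide (Winstein rearrangement).

The reactant `[N-:9]=[N+:4]=[N:2][CH2:3][CH:7]=[C:8](c1ccccn1)c1ccccn1` is an open chain of six reacting atoms, in the sequence C8, C7, C3, N2, N4, N9. C8 carries no hydrogen and is doubly bonded to C7, which bears one hydrogen. C3 is a methylene carbon joined to N2, the azide nitrogen that is bonded to carbon. N4, the central azide nitrogen, bears the formal positive charge, and the terminal N9 bears the formal negative charge. The product `[CH2:3]=[CH:7][C:8]([N:9]=[N+:4]=[N-:2])(c1ccccn1)c1ccccn1` has the azide group on C8. That carbon now bears both pyridine rings, C7 and N9, and it carries no hydrogen. N9 is the nitrogen bonded to carbon in the product, while N2 is the terminal nitrogen with the formal negative charge. The methylene carbon C3 has become the end of a terminal alkene. Four bonds change in the drawing of the carbon skeleton and its link to nitrogen. N9-C8 forms and N2-C3 breaks. C3-C7 rises to a double bond, and C7-C8 drops to a single bond.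

Every structure stays as optimised in the gas phase; a solvent model changes the energy alone; the level is B3LYP-D3(BJ)/def2-SVP throughout, and the kind of energy is electronic; a barrier is counted from the reactant at its lowest located minimum. From the gas phase to a conductor-like polarizable continuum model of acetonitrile this step's barrier goes from 26.9 kcal/mol to 25.9 kcal/mol: the change of medium shifts the barrier by -1.0 kcal/mol. Taking the 140 counted steps of the class together, the same change of medium shifts the barrier by -1.7 kcal/mol in the median, and by -2.6 kcal/mol to -0.7 kcal/mol in eight of ten; this step is one of the counted; it lies within that span. With a further step of the class in view, its barrier in the gas phase less 1.7 kcal/mol stands for the one in the conductor-like model of acetonitrile; the margin on that is 1.0 kcal/mol, the span's greatest distance from the median; the margin tells how well the one medium's barrier can stand in for the other's, nothing on the continuum model's accuracy; at 1.0 kcal/mol the margin is over half of the median's 1.7 kcal/mol: the rule says which way the barrier shifts rather than how far. This step's barrier by the rule is 26.9 kcal/mol less 1.7 kcal/mol, which is 25.2 kcal/mol, while the conductor-like model of acetonitrile gives 25.9 kcal/mol; the gap, 0.7 kcal/mol, lies inside the margin; had nothing been taken off, 1.0 kcal/mol would lie between the two.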